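What sits around the atoms that will react? In `FC(F)(F)[C:6]#[N+:9][O-:8]` the trifluoromethyl group sits on C6, and C6 is bonded to N9, which carries O8 at the end of the chain. O8 bears the formal negative charge and N9 the formal positive charge. In `COC(=O)[C:5](F)=[CH2:7]` C5 bears a fluorine and the ester group, while C7 at the other end of the double bond is a bare methylene.

Which bonds can form? Each molecule offers two ends, so two pairings exist, and each closes a ring of five atoms. On the path named substituted carbon at oxygen, C6-C7 forms and O8-C5 forms, giving `COC(=O)[C@@:5]1(F)[CH2:7][C:6](C(F)(F)F)=[N:9][O:8]1`. On the path named substituted carbon at carbon, C6-C5 forms and O8-C7 forms, giving `COC(=O)[C@:5]1(F)[CH2:7][O:8][N:9]=[C:6]1C(F)(F)F`. On both paths C5-C7 drops to a single bond and C6-N9 drops to a double bond. The paths differ in the partner of C5: it is bonded to O8 on one and to C6 on the other.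

Which pairing should one expect from the structures alone? The forecaster reasoned that the slender O8 should meet the substituted carbon C5. It argued that C6 beside C5 would stack the trifluoromethyl group against the ester group and fluorine. The forecaster thought that frontier orbitals would be concentrated at C6 and C7 and would give the strongest bonding between those two atoms. It judged that the fluorine and ester group would stabilise partial positive character at C5 as O8 approached, but it was mistaken about the ester group, which is an acceptor and destabilises positive charge there. The forecaster expected that the path pairing C6 with C7 and O8 with C5 would have the lower barrier by a moderate margin.

Energies are given in electronic energy at ωB97M-V/def2-TZVP//B3LYP-D3(BJ)/def2-SVP in the gas phase, unless something else is named, and a barrier is counted from the separated molecules. On the order of the two barriers, the blind forecast that the substituted carbon at oxygen path would have the lower barrier holds: the barrier in electronic energy above the separated molecules at ωB97M-V/def2-TZVP//B3LYP-D3(BJ)/def2-SVP in the gas phase on the substituted carbon at carbon path, 13.8 kcal/mol, is higher than that on the substituted carbon at oxygen path, 10.3 kcal/mol. The blind forecast of 3.0 kcal/mol for the gap by which the substituted carbon at oxygen path would lie below the other, both barriers taken in electronic energy above the separated molecules at ωB97M-V/def2-TZVP//B3LYP-D3(BJ)/def2-SVP in the gas phase, came out 0.5 kcal/mol too small, which counts as a hit.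

What do the two transition states look like? On both paths the reacting atoms form a ring of five atoms, and the ester carbonyl group is s-cis to the reacting C5-C7 double bond. One saddle point shows C6-C7 at 2.16 Å and O8-C5 at 2.58 Å at the transition state of the substituted carbon at oxygen path, and the other shows C6-C5 at 2.21 Å and O8-C7 at 2.25 Å at the transition state of the substituted carbon at carbon path.

How far have the bonds come at these points? Bond orders are Wiberg bond orders in the IAO basis, at B3LYP-D3(BJ)/def2-SVP. The mean share of their change in bond order that the two forming bonds have made at the transition state of the substituted carbon at carbon path, 29%, is larger than that at the transition state of the substituted carbon at oxygen path, 22%. As for the position along the path, the transition state is early in both paths.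

What is the standing of the two paths, with barriers and structures in hand? In the calculation, the substituted carbon at oxygen path is favoured over the substituted carbon at carbon path, of the paths computed. Measured between the two paths, the barrier in electronic energy above the separated molecules at ωB97M-V/def2-TZVP//B3LYP-D3(BJ)/def2-SVP in the gas phase of the substituted carbon at carbon path lies 3.5 kcal/mol above that of the substituted carbon at oxygen path.

How evenly do the two new bonds form at each saddle point? The synchronicity at the transition state of the substituted carbon at oxygen path, 0.65, is smaller than that at the transition state of the substituted carbon at carbon path, 0.98. Taking the bonds one at a time, C6-C7 is further along than O8-C5 at the transition state of the substituted carbon at oxygen path.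

What of the products themselves? The reaction energy in electronic energy between the separate, relaxed molecules of the two sides at ωB97M-V/def2-TZVP//B3LYP-D3(BJ)/def2-SVP in the gas phase on the substituted carbon at oxygen path, -60.1 kcal/mol, is lower than that on the substituted carbon at carbon path, -51.0 kcal/mol.

A last question is how the two barriers stand at the level used for the geometries. The barrier in electronic energy above the separated molecules at B3LYP-D3(BJ)/def2-SVP in the gas phase on the substituted carbon at oxygen path, 4.9 kcal/mol, is lower than that on the substituted carbon at carbon path, 9.0 kcal/mol.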